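Notes to self on this step: `N#Cc1cccc(/[CH:5]=[CH:9]/[CH2:4][O:8][CH:7]=[CH2:2])c1>>N#Cc1cccc([C@H:5]([CH2:2][CH:7]=[O:8])[CH:9]=[CH2:4])c1`.

Start with what sits on the reacting atoms. C5 is an alkene carbon and carries the aryl ring, and the ring has a cyano group meta to that attachment. C9 is the other alkene carbon, with one hydrogen, and the alkene is trans as drawn. C4 is a methylene next to C9, and it holds the ether oxygen O8. O8 is also bonded to C7, a vinyl carbon with one hydrogen, and the vinyl group ends in the methylene C2. Walk the chain from C2: C7, O8, C4, C9, C5. That is six atoms, with a double bond at each end and the single bond O8-C4 in the middle. This is the layout of an allyl vinyl ether, so the step on the arrow is a Claisen rearrangement.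

Now the right side of the arrow. C2 and C5 are bonded there, so C2-C5 forms and the two chain ends meet. O8 and C4 are apart there, so O8-C4 breaks. Nothing enters or leaves and no hydrogen moves: the product is an isomer of the reactant. C7 now bears a double bond to oxygen, which makes an aldehyde group, with C2 as the methylene next to it. C4 and C9 make a new terminal vinyl group on C5. C5 itself now has four different groups, namely the aryl ring, that vinyl group, C2 and a hydrogen, and it is drawn with one defined configuration. Six atoms take part, and the calculation has them in a ring of six atoms at the transition state, in a boat shape.

Energies are electronic, at B3LYP-D3(BJ)/def2-SVP; the barrier is counted from the minimum at the reactant end of the path; each number in a solvent rests on single points at the gas-phase geometries and is set against the gas phase; 0.5 kcal/mol or less counts as about the same.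

The calculation gives this step a barrier of 30.8 kcal/mol in the gas phase.

The cyano group stands on the aryl ring, outside the chain of six.

In acetonitrile the conductor-like model lowers the barrier by 1.5 kcal/mol and SMD lowers it by 1.0 kcal/mol.

The aryl ring stays intact on both sides of the arrow.

In toluene the conductor-like model lowers the barrier by 0.7 kcal/mol and SMD lowers it by 0.5 kcal/mol: the second counts as about the same as in the gas phase.

Acetonitrile leaves the barrier 0.8 kcal/mol below where toluene leaves it, both in the conductor-like model.

By charge is meant the IAO charge.

The labelled atoms are C2, C4, C5, C7, O8 and C9, the six atoms of the chain as drawn: at them C2-C5 forms, O8-C4 breaks, C7-O8 rises to a double bond, C4-C9 rises to a double bond, C2-C7 drops to a single bond and C9-C5 drops to a single bond.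

Signs aside, the labelled atoms bear 0.16 e more charge at the transition state than at the reactant end of the path.

Of every 100 steps computed alike whose labelled atoms bear over 0.10 e more charge, signs aside, at the transition state, acetonitrile in the conductor-like model lowers the barrier in 64, leaves it about the same in 20 and raises it in 16: this step is one of the 64 with the lower barrier; in SMD acetonitrile lowers this step's barrier.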